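Start with the groups at the reacting atoms, straight off the drawing of `N#C[C@H]1[C@H](Cl)[C@H:3]2[C:2](=O)[O:9][C@@H:1]1[CH:8]=[CH:5]2>>O=[C:2]=[O:9].N#C[C@H]1[C@H](Cl)[CH:3]=[CH:5][CH:8]=[CH:1]1`: C2 is the carbonyl carbon of a cyclic ester, O9 is that ester's ring oxygen, C3 is the ring-fusion carbon bonded to C2 and standing next to the chlorine-bearing carbon, and C1 is the ring-fusion carbon bonded to O9 and standing next to the cyano-bearing carbon. The left side is one bicyclic molecule, `N#C[C@H]1[C@H](Cl)[C@@H:3]2[CH:5]=[CH:8][C@H:1]1[O:9][C:2]2=O`, a six-membered carbon ring spanned from C3 to C1 by the two-atom ester bridge. The right side holds two molecules: carbon dioxide, `O=C=O`, and `N#C[C@@H]1C=CC=C[C@H]1Cl`, a six-membered carbon ring with two double bonds, a chlorine and a cyano group.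

The step drawn here, read from left to right, is a retro-Diels-Alder loss of carbon dioxide from the bicyclic adduct of a 2-pyrone and an alkene.

Two bonds break on the way to the right side: C3-C2 breaks, and C1-O9 breaks. C2 and O9 leave the ring system as a molecule of their own, and O9-C2 rises to a double bond. No pair of atoms that was unbonded on the left is bonded on the right, so what is new on the product side lies in the double bonds. Inside the carbon ring, C5-C8 drops to a single bond, while C3-C5 rises to a double bond and C8-C1 rises to a double bond. The chlorine-bearing and cyano-bearing carbons sit side by side in the product ring, between C3 and C1.

Each reaction energy is the difference between the separate, relaxed molecules of the two sides: what the product side has, less what the reactant side has; the geometries, the harmonic frequencies and the energies all come from one level, B3LYP-D3(BJ)/def2-SVP in the gas phase; the class is one in which one molecule becomes two; 298.15 K, every species an ideal gas at 1 atm. The correction of this step is -15.0 kcal/mol: its reaction energy is -6.7 kcal/mol in electronic energy and -21.7 kcal/mol in free energy. By itself the entropy term is -12.9 kcal/mol: each of the two products has translation and rotation of its own, where the one reactant had a single share; the rest of the correction, -2.1 kcal/mol, is zero-point energy and thermal enthalpy. Whatever the class, over 8,144 computed steps in which one molecule becomes two, the largest with 24 non-hydrogen atoms, the correction has a median of -15.1 kcal/mol, and four in five lie between -17.1 kcal/mol and -13.3 kcal/mol; where no class is known, take 15.1 kcal/mol off the electronic reaction energy and keep a margin of 2.0 kcal/mol. The margin is too narrow for some kinds of splitting, though, which take off about 18 kcal/mol. Narrowed to this class (384 counted steps) the median correction is -15.2 kcal/mol and four in five fall between -15.6 kcal/mol and -14.8 kcal/mol; the step told here stands inside that range. With the class known, take 15.2 kcal/mol off a further step's electronic reaction energy to get the one in free energy, with a margin of 0.4 kcal/mol, that range's farthest reach from its median; the two margins come from how far the corrections scatter; the error of the level itself is in neither. This step by the coarser rule: -21.8 kcal/mol, against -21.7 kcal/mol from the calculation, a gap of 0.1 kcal/mol, inside that rule's margin of 2.0 kcal/mol. The class's rule, worked likewise: -6.7 kcal/mol less 15.2 kcal/mol gives -21.9 kcal/mol, 0.2 kcal/mol from the computed -21.7 kcal/mol, inside the class's margin of 0.4 kcal/mol; here the coarser rule comes nearer.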